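Student: Where along the ring closure of `C=NC=C=N` does the transition state lie, and how high is it?

Let us start with what the drawing shows. In `[C:6](=[NH:7])=[CH:2][N:4]=[CH2:3]` the carbon C6 carries two double bonds, one to the nitrogen N7, which bears a hydrogen, and one to C2, which bears a hydrogen as well. C2 is joined by a single bond to the nitrogen N4. N4 is doubly bonded to C3, a methylene end. N7 and C3 are thus the two ends of a chain of five atoms. In the product `[C-:6]1=[NH+:7][CH2:3][N:4]=[CH:2]1` these ends are joined, and a five-membered ring results. C3-N7 forms, and no bond breaks. As drawn, C6 takes a formal negative charge and N7 a formal positive one. The C3-N4 and C2-C6 bonds drop to single bonds, and C2-N4 rises to a double bond.

What would one expect from these structures alone? The forecaster reasoned that the lone pair of N7 attacks C3 while the remaining electrons merely rearrange. It thought that the chain at C6 would have to be distorted at a cost in energy. The forecaster judged that C3 has no group to assist the attack, and that N7 is only a neutral nucleophile. It reasoned that the charge arising at C6 would find its stabilisation only toward the end of the closure. The transition state was therefore expected to look like the product, with a barrier to suit. With a single bond forming and no intermediate in view, the path was expected to run without a second event.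

Now we walk along the computed path. Two conventions come in here. For the energies, unless something else is named, an energy here is an electronic energy at B3LYP-D3(BJ)/def2-SVP in the gas phase, and a barrier is counted from the minimum at the reactant end of the path. For the bonds, by bond order is meant the Wiberg bond order in the IAO basis.

Look at the distance between the two chain ends near the start: 1% into the stretch of the path in which the bonds change, the electronic energy at B3LYP-D3(BJ)/def2-SVP in the gas phase stands at 18.0 kcal/mol above the minimum at the reactant end of the path; C3-N7 is 2.60 Å long (bond order 0.08).

Where does the summit come? In the calculation, the transition state comes at 45% of the stretch of the path in which the bonds change. Its height comes out as a 30.9 kcal/mol barrier in electronic energy above the minimum at the reactant end of the path at B3LYP-D3(BJ)/def2-SVP in the gas phase. A second functional on the same geometry yields a 33.9 kcal/mol barrier in electronic energy above the minimum at the reactant end of the path at ωB97M-V/def2-TZVP//B3LYP-D3(BJ)/def2-SVP in the gas phase.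

Beyond the summit, keep watching the same pair of atoms: 76% into the stretch of the path in which the bonds change, the electronic energy at B3LYP-D3(BJ)/def2-SVP in the gas phase stands at 21.9 kcal/mol above the minimum at the reactant end of the path; C3-N7 is 1.83 Å long (bond order 0.68).

That leaves the three points on which the forecast committed itself. On the height, the blind forecast of 35.0 kcal/mol for the barrier in electronic energy above the minimum at the reactant end of the path at B3LYP-D3(BJ)/def2-SVP in the gas phase came out 4.1 kcal/mol too high. As to where the summit lies, the blind forecast that the transition state would be late does not hold: judged by how far the bond changes have come, the transition state is early. The forecast that the path would run in one stage holds: the path has a single stage.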